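`O=[c:2]1[o:1][c:8](-c2ccc(-c3ccc(F)cc3)s2)[n:4][s:3]1`

What happens to this ring on the way to its products, and how high is the barrier?

Let us begin with what the drawing shows. The reactant holds a ring of five atoms. C2 is bonded to O1 and S3 and bears a carbonyl oxygen. C8 is bonded to O1 and N4 and bears a thiophene ring, which in turn carries a fluorophenyl ring. The step as drawn is `O=[c:2]1[o:1][c:8](-c2ccc(-c3ccc(F)cc3)s2)[n:4][s:3]1>>O=[C:2]=[O:1].Fc1ccc(-c2ccc([C:8]#[N+:4][S-:3])s2)cc1`.

As drawn, from left to right, this step is a loss of carbon dioxide from a 1,3,4-oxathiazol-2-one to a nitrile sulfide.

Two ring bonds break, C8-O1 and S3-C2. C2-O1 rises to a double bond, and C8-N4 rises to a triple bond.

What should one expect from these structures alone? The forecaster reasoned that the thiophene on C8 would be conjugated with the carbon-nitrogen pi bond and would help spread the partial charge developing at C8 as O1 departs. That should lower the cost of stretching C8-O1 and make this bond move first, and S3-C2 should follow once the carbon-oxygen bond is largely gone. The forecaster pictured a single stage through one saddle, with no intermediate on the way. The forecaster reasoned that the nitrile sulfide would be a high-energy species, so the step should cost energy overall and the transition state should lie toward the product side. The forecaster argued that two sigma bonds would have to break before any product stabilization could be felt, and that the barrier should be set by that cost.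

Now let us walk along the path. Unless something else is named, an energy here is an electronic energy at B3LYP-D3(BJ)/def2-SVP in the gas phase, and a barrier is counted from the minimum at the reactant end of the path. By bond order is meant the Wiberg bond order in the IAO basis, by charge the IAO charge.

Where does the transition state lie? The transition state lies at 49% of the stretch of the path in which the bonds change. Now look at C8-O1 and S3-C2: 49% into the stretch of the path in which the bonds change, the electronic energy at B3LYP-D3(BJ)/def2-SVP in the gas phase stands at 33.8 kcal/mol above the minimum at the reactant end of the path; C8-O1 is 2.04 Å long (bond order 0.27), S3-C2 is 2.20 Å long (0.52). The blind forecast that the transition state would be late holds: judged by how far the bond changes have come at the transition state, 62% on average (under 40% early, over 60% late), the transition state is late; the per cent of the stretch says where it lies on the way, which is another measure.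

Do the two bonds change together or one after the other? The blind forecast that C8-O1 would change before S3-C2 along the path holds: along the path S3-C2 lags behind C8-O1. C8-O1 is half changed at 33% of the stretch of the path in which the bonds change, while S3-C2 is half changed at 49% of that stretch.

Then the shape of the path. The blind forecast that the path would run in one stage holds: the path runs in one stage.

How high is the climb? The calculation gives a barrier in electronic energy above the minimum at the reactant end of the path at ωB97M-V/def2-TZVP//B3LYP-D3(BJ)/def2-SVP in the gas phase that comes to 42.1 kcal/mol. Beside it stands a barrier in electronic energy above the minimum at the reactant end of the path at B3LYP-D3(BJ)/def2-SVP in the gas phase that comes to 33.8 kcal/mol. The blind forecast of 34.0 kcal/mol for the barrier in electronic energy above the minimum at the reactant end of the path at B3LYP-D3(BJ)/def2-SVP in the gas phase lies 0.2 kcal/mol over the calculated value and counts as a hit.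

Take C8-O1 and S3-C2 once more: 97% into the stretch of the path in which the bonds change, the electronic energy at B3LYP-D3(BJ)/def2-SVP in the gas phase stands at 19.8 kcal/mol above the minimum at the reactant end of the path; C8-O1 is 2.46 Å long (bond order 0.02), S3-C2 is 2.69 Å long (0.11).

At 97% of that stretch the path is not yet at its end: the energy there lies 12.0 kcal/mol above the minimum at the product end of the path. The step shows a reaction energy in electronic energy between the minima at the two ends of the path at B3LYP-D3(BJ)/def2-SVP in the gas phase that comes to 7.8 kcal/mol. With the geometries unchanged, a better level, ωB97M-V/def2-TZVP, gives this step a reaction energy of +17.9 kcal/mol.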